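The forecaster pictured a cycloaddition in which a diene with a methoxy group on an internal carbon adds across the bromine-bearing double bond of a quinone. Partner A is `[CH2:2]=[CH:5][C:9](=[CH2:1])OC`, which bears C1, C2, C5 and C9, and partner B is `O=C1C=CC(=O)[C:4](Br)=[CH:7]1`, which bears C4 and C7. The methoxy group stands on C9, C1 is the methylene end bonded to C9, and C2 is the methylene end bonded to C5. In the quinone ring C4 carries the bromine and C7, its neighbour, carries a hydrogen. Two bonds form, C1-C7 and C2-C4, and a six-membered ring closes, while C5-C9 rises to a double bond. C2-C5, C9-C1 and C4-C7 each drop to a single bond.

The forecaster reasoned that the quinone carbonyls and the bromine on C4 would draw density out of the reacting double bond. It reasoned that the methoxy group would push density into the diene and concentrate it on C1. The forecaster concluded that a polar cycloaddition between a good donor and a good acceptor should be easy. The free-energy barrier should lie well below that of an unactivated diene and alkene. The loss of translational and rotational freedom on bringing two molecules together should lift it again. C1 should be the most nucleophilic carbon of the diene, and C7 should be the most accessible electrophilic site. The forecaster expected C1-C7 to be a partly formed bond at the transition state. It expected C2-C4 to stay much longer, joining the less nucleophilic end to the bromine-bearing carbon. The forecaster reasoned that the first bond would form with little distortion of the diene. A dienophile this activated should therefore reach its transition state early on the path.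

The finished ring has C2-C4 at 1.52 Å at the product end of the path and C1-C7 at 1.55 Å. The optimised saddle point has C2-C4 at 2.60 Å at the transition state: the forecast of 2.60 Å for C2-C4 was exactly right, which counts as a hit. The other new bond appears as C1-C7 at 2.04 Å: the forecast of 2.10 Å for C1-C7 was 0.06 Å too long, which counts as a hit. Charges are IAO charges and bond orders are Wiberg bond orders in the IAO basis, at B3LYP-D3(BJ)/def2-SVP. The forming bonds show C2-C4 with a bond order of 0.19 at the transition state and C1-C7 with a bond order of 0.48. Within partner A the same structure has C5-C9 with a bond order of 1.26, C2-C5 with a bond order of 1.62 and C9-C1 with a bond order of 1.33. Partner B has C4-C7 with a bond order of 1.36. C2-C4 has made 19% of its change in bond order, and C1-C7 has made 50% of its change in bond order. The two forming bonds have made 35% of their change in bond order on average, and the blind forecast that the transition state would be early holds: the transition state is early. The saddle point carries a synchronicity of 0.56 at the transition state. As for the course of the step, the path has a single stage, and along the path C2-C4 lags behind C1-C7.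

The energetics come next. Unless something else is named, an energy here is a free energy (low modes after Grimme, 1 atm) at ωB97M-V/def2-TZVP on geometries from B3LYP-D3(BJ)/def2-SVP in the gas phase, and a barrier is counted from the separated molecules. This step's numbers are for its exo transition state. Partner A has the HOMO of partner A at -6.2 eV at B3LYP-D3(BJ)/def2-SVP and the LUMO of partner A at -0.8 eV at B3LYP-D3(BJ)/def2-SVP. Partner B has the HOMO of partner B at -7.7 eV at B3LYP-D3(BJ)/def2-SVP and the LUMO of partner B at -3.9 eV at B3LYP-D3(BJ)/def2-SVP. The gap from the HOMO of partner B to the LUMO of partner A at B3LYP-D3(BJ)/def2-SVP, 6.9 eV, is larger than the gap from the HOMO of partner A to the LUMO of partner B at B3LYP-D3(BJ)/def2-SVP, 2.3 eV. Between the two molecules, partner A has given up 0.27 e of charge at the transition state, and partner B has taken up 0.27 e of charge at the transition state. Shape costs energy as well: the electronic distortion energy of partner B at B3LYP-D3(BJ)/def2-SVP in the gas phase, 12.1 kcal/mol, is smaller than that of partner A, 23.0 kcal/mol. At this level, distorting the diene costs more than the forecaster's guess of little distortion implied. Contact between the partners brings an electronic interaction energy of -25.7 kcal/mol between the two distorted partners at the transition state at B3LYP-D3(BJ)/def2-SVP in the gas phase. The 23.0 kcal/mol of electronic energy to distort partner A, the 12.1 kcal/mol of electronic energy to distort partner B and the electronic interaction energy of -25.7 kcal/mol between them add up to the barrier of 9.4 kcal/mol in electronic energy above the separated molecules at B3LYP-D3(BJ)/def2-SVP in the gas phase. Over the whole step the calculation gives a -27.4 kcal/mol reaction energy in free energy (low modes after Grimme, 1 atm) between the separate, relaxed molecules of the two sides at ωB97M-V/def2-TZVP//B3LYP-D3(BJ)/def2-SVP in the gas phase. Turning to the free-energy barrier, the barrier in free energy (low modes after Grimme, 1 atm) above the separated molecules in the gas phase, always with the saddle point and the minima on both sides as optimised at B3LYP-D3(BJ)/def2-SVP, comes to 25.0 kcal/mol at B3LYP-D3(BJ)/def2-SVP, 37.1 kcal/mol at B3LYP/6-31G(d), 32.0 kcal/mol at M06-2X/def2-TZVP, 32.9 kcal/mol at ωB97X-D/def2-TZVP and 32.3 kcal/mol at ωB97M-V/def2-TZVP. The blind forecast of 21.0 kcal/mol for the barrier in free energy (low modes after Grimme, 1 atm) above the separated molecules at ωB97M-V/def2-TZVP//B3LYP-D3(BJ)/def2-SVP in the gas phase was 11.3 kcal/mol too low.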